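On seeing the two structures, the forecaster thought of an alkyl shift tied to a proton shift. Let us put them on the board: the reactant `C[CH2:5][C:6](C)(CC[C:2](N)=[O:3])[OH:1]` and the product `C[CH2:5][C:2](N)(CC[C:6](C)=[O:1])[OH:3]`. We can read the changes straight off the drawing. C6-C5 breaks and C5-C2 forms, which carries the ethyl group from the carbinol carbon to the amide carbon. O1-H1 breaks and O3-H1 forms, which carries the hydrogen from the hydroxyl oxygen to the carbonyl oxygen. The reacting atoms close a ring of six at the saddle point.

The forecaster reasoned that a saturated carbon would have to be bound weakly to two carbons at once, and it reasoned that such a passage should be costly. It argued that the migrating group would get no help from conjugation. The forecaster judged the amide carbon to be a poor electrophile, which should add to the cost. A barrier beyond those of ordinary pericyclic steps was therefore expected. On the thermodynamics, the forecaster reasoned that giving up the intact amide for a carbon bearing both hydroxyl and amino groups should make the step uphill. From that it inferred that the transition state should come late and should look like the product. The forecaster expected the breaking carbon-carbon bond to be substantially stretched. The proton was expected roughly midway between the two oxygens, and it should already lean toward O3.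

Now we turn to the optimised structures, and we start with the carbon-carbon bond that has to go. We find C6-C5 measuring 1.55 Å at the reactant end of the path, and then C6-C5 measuring 2.32 Å at the transition state. For this distance, the forecast of 2.20 Å for C6-C5 came out 0.12 Å too short, which counts as a hit. The partner bond on the other side of C5 is C5-C2 measuring 2.33 Å.

Next we follow the hydrogen. It starts with O1-H1 measuring 0.98 Å at the reactant end of the path, and the saddle point has O1-H1 measuring 1.37 Å at the transition state. The forecast of 1.25 Å for O1-H1 came out 0.12 Å too short, which counts as a hit. Toward the other oxygen we see O3-H1 measuring 1.07 Å.

How far has each bond come? A word on the bookkeeping: charges are IAO charges and bond orders are Wiberg bond orders in the IAO basis, at B3LYP-D3(BJ)/def2-SVP. On the hydrogen side, O1-H1 stands at 72% of its change in bond order at the transition state, and O3-H1 stands at 71% of its change in bond order. On the carbon side, C6-C5 stands at 66% of its change in bond order, while C5-C2 stands at 34% of its change in bond order. Averaged over the ring, the four forming and breaking bonds have made 61% of their change in bond order on average. Where that places the saddle point along the path: the blind forecast that the transition state would be late holds: the transition state is late.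

We have left the energies until the geometry was on the board. The convention for them: what follows is electronic energy at ωB97M-V/def2-TZVP on geometries from B3LYP-D3(BJ)/def2-SVP in the gas phase wherever nothing else is named, with each barrier counted from the minimum at the reactant end of the path. Between the two ends the calculation gives a 15.4 kcal/mol reaction energy in electronic energy between the minima at the two ends of the path at ωB97M-V/def2-TZVP//B3LYP-D3(BJ)/def2-SVP in the gas phase. For the height of the saddle point we have a first value in a barrier in electronic energy above the minimum at the reactant end of the path at B3LYP-D3(BJ)/def2-SVP in the gas phase that comes to 69.3 kcal/mol. A second functional on the same geometries yields a barrier in electronic energy above the minimum at the reactant end of the path at M06-2X/def2-TZVP//B3LYP-D3(BJ)/def2-SVP in the gas phase that comes to 75.6 kcal/mol. The value we keep is a barrier in electronic energy above the minimum at the reactant end of the path at ωB97M-V/def2-TZVP//B3LYP-D3(BJ)/def2-SVP in the gas phase that comes to 76.1 kcal/mol. As to the height, the blind forecast of 58.0 kcal/mol for the barrier in electronic energy above the minimum at the reactant end of the path at ωB97M-V/def2-TZVP//B3LYP-D3(BJ)/def2-SVP in the gas phase came out 18.1 kcal/mol too low.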